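`COC(=O)[N-:9][N+:5](C)=[CH2:6].NC(=O)[CH:2]=[CH2:1]`

C6-C1, N9-C2, C6-N5 and C1-C2 are the bonds that change in `COC(=O)[N-:9][N+:5](C)=[CH2:6].NC(=O)[CH:2]=[CH2:1]>>COC(=O)[N:9]1[N:5](C)[CH2:6][CH2:1][C@H:2]1C(N)=O`. No bond breaks outright, and every atom of both partners stays in the product. C6-C1 forms and N9-C2 forms: these are the two new bonds. C6-N5 drops to a single bond, and C1-C2 drops to a single bond. The step drawn here, read from left to right, is a 1,3-dipolar cycloaddition of an azomethine imine to an alkene.

What are the two molecules? One partner, `[CH2:6]=[N+:5](C)[N-:9]C(=O)OC`, offers the three atoms N9, N5 and C6 in a row. N9 has the formal negative charge and N5 the formal positive charge. N5 is joined to N9 by a single bond and to C6 by a double bond. The other partner, `[CH2:1]=[CH:2]C(N)=O`, offers its double bond, which runs from C1, a methylene end, to C2.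

What sits on the reacting atoms? N9 carries a methoxycarbonyl group, attached through its carbonyl carbon. N5 carries a methyl group. C6 carries two hydrogens, and so does C1. C2 carries one hydrogen and a primary amide group, attached through its carbonyl carbon. The new bonds therefore pair the two methylene ends, C6 and C1, and the two ends with a carbonyl group beside them, N9 and C2.

What comes out? The product `COC(=O)[N:9]1[C@H:2](C(N)=O)[CH2:1][CH2:6][N:5]1C` has a five-membered ring. Round that ring run N9, N5, C6, C1 and C2. N9 keeps its methoxycarbonyl group, N5 its methyl group and C2 its amide group. C6 and C1 are now neighbouring methylene groups, the formal charges are gone, and C2 is a stereocentre as drawn.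

What shape does the step pass through? The transition state of this path is exo, with the amide carbonyl group s-cis to the C1-C2 double bond. From that saddle point the path runs down to both of its ends.

How far have C6-C1 and N9-C2 come at the saddle point, and where does that place this step among its like?

Energies are electronic, at B3LYP-D3(BJ)/def2-SVP in the gas phase, counted from the complex of the two partners; how far a bond has come means the share made of its change in Wiberg bond order between the path's two ends. The barrier comes to 4.3 kcal/mol, the reaction energy to -43.6 kcal/mol. The saddle point in numbers: C6-C1 2.26 Å (bond order 0.32) and N9-C2 2.33 Å (bond order 0.22). There the two forming bonds have come 26% of their way on the mean; in its class, 120 steps computed alike, the median is 31% and eight of ten lie between 27% and 34%: this step lies at the lower edge of that span, within a point of its end. Halved at the median of their reaction energies, -37.5 kcal/mol, these steps show a median of 31% at the saddle points of the more downhill half and of 32% in the other half: within a point of each other: in this class the two halves do not part; this step is of the more downhill half. Three classes computed alike, in the order of their median reaction energies, each with that median and with the median of how far the bonds have come at its saddle points: this step's own class, 120 steps: -37.5 kcal/mol, 31%; 162 steps of the kind a [3,3]-sigmatropic rearrangement of an allylic cyanate or thiocyanate to an isocyanate or isothiocyanate: -29.8 kcal/mol, 38%; 46 steps of the kind a 1,3-shift of a silyl group from nitrogen to oxygen: +9.2 kcal/mol, 51%. Within 4 points of the median of this step's class: there lie eight of ten or more of its steps, and so much a next step of the class has to allow for.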